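The bonds to make and to unmake can all be read from the drawing: `O=[C:2]=[CH:8]c1cccs1.FC(F)(F)c1cccc([CH:1]=[O:7])c1>>O=[C:2]1[C@@H:8](c2cccs2)[C@@H:1](c2cccc(C(F)(F)F)c2)[O:7]1`. As drawn, from left to right, this step is a [2+2] cycloaddition of a ketene with a carbonyl compound to a beta-lactone. Two bonds have to form, C8-C1 and C2-O7. C8-C2 drops to a single bond, and C1-O7 drops to a single bond. No bond breaks outright, and no atom leaves either molecule.

In `O=[C:2]=[CH:8]c1cccs1`, the ketene, C2 is the central carbon, with a double bond to its own oxygen and a double bond to C8. C8 carries one hydrogen and a thiophene ring, attached through the ring carbon next to sulfur. The other partner, `[O:7]=[CH:1]c1cccc(C(F)(F)F)c1`, is an aromatic aldehyde. C1 is the aldehyde carbon, with one hydrogen, a double bond to O7 and a benzene ring. That benzene ring has a trifluoromethyl group meta to C1. Each new bond joins an atom of the ketene to an atom of the aldehyde: C8 pairs with C1, and C2 pairs with O7. The oxygen on C2, the thiophene ring, the benzene ring and the trifluoromethyl group are carried through with their own bonds unchanged.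

What is new in `O=[C:2]1[O:7][C@H:1](c2cccc(C(F)(F)F)c2)[C@@H:8]1c1cccs1` is a four-membered ring of C2, C8, C1 and O7. C2 is now a ring carbonyl carbon, bonded to O7 and C8. C8 bears its hydrogen and the thiophene ring, and C1 bears its hydrogen and the substituted benzene ring. Both C8 and C1 are stereocentres in the product, and the drawing fixes one configuration at each.

The geometries come from B3LYP-D3(BJ)/def2-SVP; the barriers, electronic energies in the gas phase, count from the separated molecules. This step's barrier reads 18.2 kcal/mol at B3LYP/def2-SVP and 12.1 kcal/mol at B3LYP-D3(BJ)/def2-SVP, a move by -6.1 kcal/mol. Over 357 steps of the class, computed alike, that change has a median of -5.8 kcal/mol; its middle eight tenths run from -7.6 kcal/mol to -4.4 kcal/mol: this step lies inside that span. For a next step of this class computed alike: add the class's median to the barrier at B3LYP/def2-SVP and allow for 1.8 kcal/mol: so near the sum came to the barrier at B3LYP-D3(BJ)/def2-SVP in eight of ten or more of these steps. For this step too the sum came within the allowance: 12.4 kcal/mol, 0.3 kcal/mol from its barrier at B3LYP-D3(BJ)/def2-SVP. With the geometries unchanged, a better level, ωB97M-V/def2-TZVP, gives this step a barrier of 21.1 kcal/mol.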